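`C=C[C:5]#[N+:3][O-:9].CC(C)/[CH:8]=[CH:6]/[N+](=O)[O-]`

Two bonds have to be made here, C5-C6 and O9-C8, and none is drawn as broken outright. The rest of the change is a shift of bond order inside the two partners.

What are the partners? One is `C=C[C:5]#[N+:3][O-:9]`, a chain in which C5 is triply bonded to N3, N3 carries a formal positive charge and O9 a formal negative one; a vinyl group hangs on C5. The other is `CC(C)/[CH:8]=[CH:6]/[N+](=O)[O-]`, an alkene whose C8 bears an isopropyl group and whose C6 bears a nitro group.

What comes out? The product is `C=C[C:5]1=[N:3][O:9][C@H:8](C(C)C)[C@H:6]1[N+](=O)[O-]`. In it C5, N3, O9, C8 and C6 make up a ring of five atoms. C5-N3 drops to a double bond. C6-C8 drops to a single bond. The vinyl, isopropyl and nitro groups are carried along unchanged on C5, C8 and C6.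

Three things are open. Does the path pass through an intermediate or run through in one go? Where on it does the transition state lie? How far has each of the two new bonds come when the energy is at its top, and how high is that top?

Two conventions are needed to follow the path. For the energies, the level is B3LYP-D3(BJ)/def2-SVP in the gas phase and the energies are given in electronic energy, unless something else is named; a barrier is counted from the complex of the two partners. For the bonds, by bond order is meant the Wiberg bond order in the IAO basis, by charge the IAO charge.

The shape of the path comes next, and in the calculation the path runs in one stage. The reacting atoms form a ring of five atoms at the transition state, the same five that make up the ring of the product.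

Now to the climb itself, where the thing to watch is the pair of gaps between the ends of the two partners, carbon to carbon on one side and oxygen to carbon on the other. On the way up, 24% into the stretch of the path in which the bonds change, the electronic energy at B3LYP-D3(BJ)/def2-SVP in the gas phase stands at 14.4 kcal/mol above the complex of the two partners; C5-C6 is 2.40 Å long (bond order 0.13), O9-C8 is 2.34 Å long (0.15).

Where is the top? According to the computed path, the transition state lies at 38% of the stretch of the path in which the bonds change. Measured against the whole change, judged by how far the bond changes have come, the transition state is early.

Which of the two new bonds has come further there? The bond orders answer that O9-C8 and C5-C6 are about equally far along at the transition state.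

What do the same two gaps look like once the top has been passed? The next point to look at lies on the product side of the saddle point: 48% into the stretch of the path in which the bonds change, the electronic energy at B3LYP-D3(BJ)/def2-SVP in the gas phase stands at 15.0 kcal/mol above the complex of the two partners; C5-C6 is 2.10 Å long (bond order 0.42), O9-C8 is 2.13 Å long (0.37).

Where does each new bond reach the middle of its change? For the carbon-carbon bond, C5-C6 is half changed at 52% of the stretch of the path in which the bonds change. For the oxygen-carbon bond, O9-C8 is half changed at 55% of that stretch.

How high is the top, then? The path's own level gives a 16.3 kcal/mol barrier in electronic energy above the complex of the two partners at B3LYP-D3(BJ)/def2-SVP in the gas phase. A single-point energy on the same geometries yields an 18.4 kcal/mol barrier in electronic energy above the complex of the two partners at ωB97M-V/def2-TZVP//B3LYP-D3(BJ)/def2-SVP in the gas phase.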